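`O=[C:4]=[CH:3]Cl.CC(C)[CH:1]=[O:8]>>CC(C)[C@H:1]1[C@@H:3](Cl)[C:4](=O)[O:8]1`

`O=[C:4]=[CH:3]Cl.CC(C)(C)[CH:1]=[O:8]>>CC(C)(C)[C@@H:1]1[C@H:3](Cl)[C:4](=O)[O:8]1`

Read from left to right, both reactions drawn here are of one class: each is a [2+2] cycloaddition of a ketene with a carbonyl compound to a beta-lactone.

The single change between the two structures is the group on C1: the isopropyl member carries an isopropyl group there, the tert-butyl member a tert-butyl group. C1 is the carbonyl carbon of the aldehyde, so the varied group sits directly on an atom that gains a bond. The aldehyde is isobutyraldehyde in the isopropyl member and pivalaldehyde in the tert-butyl member; in both, C1 also bears one hydrogen and is double-bonded to O8. The other partner in both members is chloroketene, in which C3 carries the chlorine and one hydrogen and is double-bonded to C4, while C4 is double-bonded to the ketene oxygen as well. In each reaction C3-C1 forms and C4-O8 forms, giving two new bonds. No bond is broken outright: C3-C4 drops to a single bond and C1-O8 drops to a single bond. Each product is a beta-lactone, a four-membered ring of three carbons and one oxygen. In that ring C4 is the carbonyl carbon, C3 holds the chlorine and C1 holds the varied group.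

The numbers compared are electronic energies in the gas phase; a gap is called only where it is larger than 1.0 kcal/mol; the two barriers have one kind of zero: the separated molecules; the energies at both levels rest on the geometries optimised at B3LYP-D3(BJ)/def2-SVP.

At B3LYP/def2-SVP one finds a barrier of 19.2 kcal/mol for the isopropyl member and of 21.3 kcal/mol for the tert-butyl member: the two lie 2.1 kcal/mol apart, and the isopropyl member has the lower barrier.

For the isopropyl member the barrier at B3LYP-D3(BJ)/def2-SVP is 13.3 kcal/mol, for the tert-butyl member it is 14.2 kcal/mol, a gap of 0.9 kcal/mol: too close to call.

Between B3LYP/def2-SVP and B3LYP-D3(BJ)/def2-SVP the two barriers move by -5.9 kcal/mol (the isopropyl member) and -7.1 kcal/mol (the tert-butyl member); taken as the tert-butyl member's barrier less the isopropyl member's, the gap is +2.1 kcal/mol at B3LYP/def2-SVP and +0.9 kcal/mol at B3LYP-D3(BJ)/def2-SVP, a move of 1.2 kcal/mol.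

Taking the counted pairs of the class together, 461 pairs of 357 reactions, the median size of a barrier's move is 5.6 kcal/mol, that of a gap's move 0.7 kcal/mol; 1.4 kcal/mol or less holds for eight of ten gaps; the order that is called at B3LYP/def2-SVP, in 356 pairs, stands at B3LYP-D3(BJ)/def2-SVP in 318, is turned round in 1 and is too close to call in 37; the count holds this pair too.

If a further pair of this class is in question, what the gap is at B3LYP/def2-SVP serves as the estimate at B3LYP-D3(BJ)/def2-SVP, and 1.4 kcal/mol is what eight of ten keep within; the barriers themselves move at least twice as far: 5.6 kcal/mol in the median against 0.7 kcal/mol; these numbers leave aside how near either level comes to the truth.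

Here the gap moves by 1.2 kcal/mol and so lies within the 1.4 kcal/mol that eight of ten keep; the pair's order, called at B3LYP/def2-SVP, comes too close to call at B3LYP-D3(BJ)/def2-SVP.

How often such an estimate holds was counted on some computed cases of the class; for further cases it may hold less often.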